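Student: When someone quotes the barrier of one step, which number is that, given that several seem to be correct?

Tutor: Look at the bonds to be made and broken in `C[Si-:1](C)[S@@H+:4]CCc1c(F)c(F)c(F)c(F)c1F>>C[SiH:1](C)[S:4]CCc1c(F)c(F)c(F)c(F)c1F`: Si1-H4 forms and S4-H4 breaks. Si1 is bonded to S4 and to two methyl groups, and it bears a formal negative charge. S4 bears a formal positive charge, and besides H4 it carries a two-carbon chain ending in a ring with five fluorines. As drawn, from left to right, this step is a shift of a hydrogen from sulfur to silicon in the Lewis adduct of a silylene with a single thiol molecule, the second half of the insertion into the S-H bond, computed in the gas phase.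

What stands between the two ends? How high is the saddle point, and does that height stay the same when we pass from one kind of energy to another, from one level to another, or from one medium to another?

We need a convention first: the level is ωB97M-V/def2-TZVP//B3LYP-D3(BJ)/def2-SVP in the gas phase, the energies are given in electronic energy and a barrier is counted from the reactant at its lowest located minimum, unless something else is named. The step then has to pass a barrier that comes to 12.1 kcal/mol above the reactant at its lowest located minimum, in electronic energy at ωB97M-V/def2-TZVP//B3LYP-D3(BJ)/def2-SVP in the gas phase.

Now walk through the kinds of energy, one at a time. The first stop shows a barrier that comes to 10.0 kcal/mol above the reactant at its lowest located minimum, in electronic energy with zero-point energy at ωB97M-V/def2-TZVP//B3LYP-D3(BJ)/def2-SVP in the gas phase. The enthalpy of activation is the difference in enthalpy between the saddle point and the reactant, with zero-point and thermal energy included. For our step, the calculation arrives at a barrier that comes to 9.7 kcal/mol above the reactant at its lowest located minimum, in enthalpy at ωB97M-V/def2-TZVP//B3LYP-D3(BJ)/def2-SVP in the gas phase. The next stop brings a barrier that comes to 9.6 kcal/mol above the reactant at its lowest located minimum, in free energy (harmonic, 1 atm) at ωB97M-V/def2-TZVP//B3LYP-D3(BJ)/def2-SVP in the gas phase. Switching the standard state brings a barrier that comes to 9.6 kcal/mol above the reactant at its lowest located minimum, in free energy (harmonic, 1 M) at ωB97M-V/def2-TZVP//B3LYP-D3(BJ)/def2-SVP in the gas phase. A separate treatment of the low modes brings a barrier that comes to 9.9 kcal/mol above the reactant at its lowest located minimum, in free energy (low modes after Grimme, 1 atm) at ωB97M-V/def2-TZVP//B3LYP-D3(BJ)/def2-SVP in the gas phase. With that treatment and the other standard state, the step shows a barrier that comes to 9.9 kcal/mol above the reactant at its lowest located minimum, in free energy (low modes after Grimme, 1 M) at ωB97M-V/def2-TZVP//B3LYP-D3(BJ)/def2-SVP in the gas phase.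

Let us hold the structures still and change the level instead. On the geometries optimised at B3LYP-D3(BJ)/def2-SVP, the saddle point's and those of the minima on both sides, the barrier in electronic energy above the reactant at its lowest located minimum in the gas phase comes to 9.1 kcal/mol at B3LYP-D3(BJ)/def2-SVP, 9.5 kcal/mol at B3LYP/6-31G(d), 10.7 kcal/mol at ωB97X-D/6-311+G(d,p), 10.7 kcal/mol at ωB97X-D/def2-TZVP and 12.1 kcal/mol at ωB97M-V/def2-TZVP. Each of these can be set against the geometry's own level. Going from B3LYP-D3(BJ)/def2-SVP to B3LYP/6-31G(d)//B3LYP-D3(BJ)/def2-SVP, in electronic energy in the gas phase, moves the barrier, counted from the reactant at its lowest located minimum, by 0.4 kcal/mol: the two values count as about the same. Going from B3LYP-D3(BJ)/def2-SVP to ωB97X-D/6-311+G(d,p)//B3LYP-D3(BJ)/def2-SVP, in electronic energy in the gas phase, raises the barrier, counted from the reactant at its lowest located minimum, by 1.6 kcal/mol. Going from B3LYP-D3(BJ)/def2-SVP to ωB97X-D/def2-TZVP//B3LYP-D3(BJ)/def2-SVP, in electronic energy in the gas phase, raises the barrier, counted from the reactant at its lowest located minimum, by 1.6 kcal/mol.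

Last comes the medium, with two solvents in two continuum models each. Going from the gas phase to a conductor-like polarizable continuum model of toluene at B3LYP-D3(BJ)/def2-SVP, in electronic energy, raises the barrier, counted from the reactant at its lowest located minimum, by 1.9 kcal/mol, and going from the gas phase to the SMD (solvation model based on density) continuum model of toluene at B3LYP-D3(BJ)/def2-SVP, in electronic energy, raises the barrier, counted from the reactant at its lowest located minimum, by 1.3 kcal/mol. Going from the gas phase to a conductor-like polarizable continuum model of acetonitrile at B3LYP-D3(BJ)/def2-SVP, in electronic energy, raises the barrier, counted from the reactant at its lowest located minimum, by 3.5 kcal/mol, and going from the gas phase to the SMD (solvation model based on density) continuum model of acetonitrile at B3LYP-D3(BJ)/def2-SVP, in electronic energy, raises the barrier, counted from the reactant at its lowest located minimum, by 3.3 kcal/mol.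

Where does the step lead? The path shows a reaction energy of -53.2 kcal/mol between the minima at the two ends of the path, in electronic energy at B3LYP-D3(BJ)/def2-SVP in the gas phase. The step closes with a reaction energy of -55.8 kcal/mol between the minima at the two ends of the path, in electronic energy at ωB97M-V/def2-TZVP//B3LYP-D3(BJ)/def2-SVP in the gas phase.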